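Which bonds change in the step `CN(C)C(=O)[C:9]1=[CH:7][C@@H:5]2[CH:3]=[C:11](C)[C@H:4]1[O:8][C:10]2=O>>CN(C)C(=O)[c:9]1[cH:4][c:11](C)[cH:3][cH:5][cH:7]1.O=[C:10]=[O:8]`, and what barrier does the step have? The bonds that have to break are C5-C10 and C4-O8, and the atoms that gain bond order are neighbours already. The step drawn here, read from left to right, is a retro-Diels-Alder loss of carbon dioxide from the bicyclic adduct of a 2-pyrone and an alkyne.

The reactant is a bicyclic lactone. Its six-membered carbocycle runs through C9, C7, C5, C3, C11 and C4, with C7-C9 and C3-C11 drawn as double bonds. C4 and C5 are the bridgeheads, and each carries one hydrogen. The lactone bridge spans them: C4 holds O8, O8 is bonded to C10, and C10 carries the carbonyl oxygen and is bonded to C5. C9 bears the dimethylamide group, C11 bears a methyl group, and C3 and C7 carry one hydrogen each. C9 and C11 are both bonded to C4.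

C5-C10 breaks, and C4-O8 breaks. O8-C10 rises to a double bond, and C10, now bonded to two oxygens alone, departs as carbon dioxide, `O=C=O`. New in the other product, `C[c:11]1[cH:3][cH:5][cH:7][c:9](C(=O)N(C)C)[cH:4]1`, is the benzene ring on the six carbons: C5-C3, C5-C7, C11-C4 and C4-C9 gain double-bond character, while C3-C11 and C7-C9 become ring bonds of the benzene. C4 and C5 now bear a hydrogen as their one substituent, and C4 stands between the carbons that carry the methyl and dimethylamide groups.

Gas phase, electronic energies, barriers from the reactant at its lowest located minimum; the geometries come from B3LYP-D3(BJ)/def2-SVP. -0.6 kcal/mol: by so much this step's barrier moves from M06-2X/def2-TZVP, 21.4 kcal/mol, to ωB97M-V/def2-TZVP, 20.8 kcal/mol. Eight of ten of the 357 steps of its class computed alike show a move between -0.7 kcal/mol and -0.1 kcal/mol, with a median of -0.4 kcal/mol: this step lies inside that span. For a next step of this class computed alike, add the class's median to its barrier at M06-2X/def2-TZVP and allow 0.3 kcal/mol either way for the barrier at ωB97M-V/def2-TZVP: of the steps counted, eight of ten or more bear that out. For this step the sum of 21.4 kcal/mol and the median is 21.0 kcal/mol; the barrier at ωB97M-V/def2-TZVP is 20.8 kcal/mol, 0.2 kcal/mol away, within the allowance; without the median the distance is 0.6 kcal/mol. This step is one of the 357 steps counted.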